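What sits on or next to the reacting atoms in `c1ccccc1-c1ccc(cc1)-c1cc(O)c(c([c:7]c1C)OC[CH:6]=[CH2:1])=O>>c1(-c2ccc(cc2)-c2c([c:7]3c(c(=O)c(O)c2)OC[C@@H:6]3[CH2:1])C)ccccc1`? The drawn reactant has a seven-membered carbon ring that bears a carbonyl group, a hydroxyl group, a methyl group and a biphenylyl group. C7 is the radical centre, a ring carbon with no substituent, flanked by the carbon with the methyl group and the carbon with the allyl ether oxygen. C6 is the inner alkene carbon of that allyl group, and C1 is its terminal methylene.

Which bonds change? C6-C7 forms, and C1-C6 turns into a single bond. In the product the unpaired electron stands on C1. What happens here is a closure of a five-membered ring by an aryl radical onto an allyl group.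

How easy should this closure be? From the structures one would expect a very reactive radical, with its unpaired electron in an in-plane orbital of high s character. The forecaster reasoned that gaining a strong carbon-carbon sigma bond for the price of an alkene pi bond would release much energy. It reasoned that the transition state should come early. The barrier would mainly pay for bringing the allyl arm over the radical lobe. An early transition state should keep the forming bond long, and the forecaster thought the short ether tether would limit that length.

How long are the two bonds at the transition state? The optimised structure has C6-C7 measuring 2.43 Å at the saddle, beside C1-C6 of length 1.34 Å at the saddle point. The guess of 2.32 Å for C6-C7 came out 0.11 Å too short. The allyl double bond appears as C1-C6 at 1.32 Å at the reactant end. The closed ring shows a C6-C7 length of 1.54 Å at the product end, beside C1-C6 measuring 1.49 Å in the path's last minimum.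

How high is the climb? Here barriers count from the reactant-side minimum, in gas-phase electronic energy. Behind both geometries and energies stands OrbMol v2, a neural network potential. The calculation gives a barrier that comes to 2.0 kcal/mol. The blind forecast of 5.0 kcal/mol for the barrier proved 3.0 kcal/mol too high. One initial conformer lies behind the barrier.

Where does the step end? The closure comes out at a reaction energy of -28.0 kcal/mol between the path's two minima. The potential approximates ωB97M-V with def2-TZVPD.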